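Which groups sit on the reacting atoms, as drawn? Take the cyclobutyl member: `[CH:3]#[N+:7][CH2-:1].C1CC([CH:6]=[CH2:2])C1>>C1CC([C@H:6]2[CH2:1][N:7]=[CH:3][CH2:2]2)C1`. The alkene `[CH2:2]=[CH:6]C1CCC1` carries the cyclobutyl group on C6, while C2 is a bare methylene end. The cyanomethyl member has the alkene `[CH2:2]=[CH:6]CC#N` in its place, with a cyanomethyl group on C6 and the same methylene end at C2. The partner `[CH:3]#[N+:7][CH2-:1]` is common to both. In each member C3-C2 forms and C1-C6 forms, giving a ring such as that of `[CH:3]1=[N:7][CH2:1][C@H:6](C2CCC2)[CH2:2]1`. The change stands directly on C6, an atom that gains a bond.

What should that change do to the barrier? The forecaster pictured the nitrile ylide as electron-rich and expected a less electron-rich alkene to give a lower barrier. The cyano group should withdraw electron density from the double bond by induction. The forecaster pictured the cyclobutyl group as a plain alkyl donor that would also stand in the way of the new bond at C6. Both effects should favour the cyanomethyl member, and the intervening methylene should keep the margin narrow.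

Energies are given in electronic energy at ωB97M-V/def2-TZVP//B3LYP-D3(BJ)/def2-SVP in the gas phase and a barrier is counted from the separated molecules, unless something else is named. On the direction of the effect, the blind forecast that the cyanomethyl member would have the lower barrier holds: the barrier in electronic energy above the separated molecules at ωB97M-V/def2-TZVP//B3LYP-D3(BJ)/def2-SVP in the gas phase for the cyanomethyl member, 5.9 kcal/mol, is lower than that for the cyclobutyl member, 7.8 kcal/mol. The blind forecast of 1.2 kcal/mol for the gap by which the cyanomethyl member would lie below the other, both barriers taken in electronic energy above the separated molecules at ωB97M-V/def2-TZVP//B3LYP-D3(BJ)/def2-SVP in the gas phase, came out 0.7 kcal/mol too small, which counts as a hit. The barrier in electronic energy above the separated molecules at ωB97M-V/def2-TZVP//B3LYP-D3(BJ)/def2-SVP in the gas phase of the cyclobutyl member lies 1.9 kcal/mol above that of the cyanomethyl member.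

What has to be known next is the state of the bonds at each saddle point. The group stands on C6. The bond to ask about is C1-C6, with C3-C2 beside it. By bond order is meant the Wiberg bond order in the IAO basis, by charge the IAO charge, at B3LYP-D3(BJ)/def2-SVP. At the transition state of the cyclobutyl member, C3-C2 and C1-C6 are about equally far along, and at the transition state of the cyanomethyl member, C3-C2 and C1-C6 are about equally far along. And where on the path does that point lie? The transition state is early in both members.

What about the progress of the bonds and the charges on the atoms around them? The two members are about the same in the mean share of their change in bond order that the two forming bonds have made, the charge on C1, the charge on C2, the charge on C6 and the synchronicity, all at the transition state. And C3, the atom that bonds to C2? The cyclobutyl member has C3 with a charge of -0.11 e at the transition state of the cyclobutyl member, and the cyanomethyl member has C3 with a charge of -0.09 e at the transition state of the cyanomethyl member.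

Where does the step end? The reaction energy in electronic energy between the separate, relaxed molecules of the two sides at ωB97M-V/def2-TZVP//B3LYP-D3(BJ)/def2-SVP in the gas phase for the cyanomethyl member, -76.9 kcal/mol, and that for the cyclobutyl member, -76.9 kcal/mol, are about the same. One question remains: what do the barriers look like from the geometry calculation itself? The barrier in electronic energy above the separated molecules at B3LYP-D3(BJ)/def2-SVP in the gas phase for the cyanomethyl member, 3.2 kcal/mol, is lower than that for the cyclobutyl member, 5.0 kcal/mol.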